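Which groups sit on the reacting atoms of `C[C@@H:5]1[CH:4]=[C:7](C2CC2)[O:2]1>>C/[CH:5]=[CH:4]/[C:7](C1CC1)=[O:2]`? The step drawn here, read from left to right, is a four-electron ring opening of a 2H-oxete.

C5 carries a methyl group and one hydrogen, and it is a stereocentre as drawn. C4 carries one hydrogen and nothing else beyond its ring neighbours. C7 carries the cyclopropyl group. O2 carries no group at all. The cyclopropyl group is a three-membered ring of its own, and none of its bonds stands among those that change.

How are these atoms joined in the reactant? They make up a four-membered ring, in the order O2, C5, C4, C7 and back to O2. The ring holds one double bond, between C4 and C7. O2 is singly bonded to both of its carbon neighbours, and C5 is singly bonded to C4.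

Which bonds change between the two structures? O2-C5 breaks, and this opens the ring. It is the one bond lost, and no bond forms between atoms that were apart in the reactant. The remaining changes are changes of order along the same chain of atoms. O2-C7 rises to a double bond. C4-C5 rises to a double bond. C7-C4 drops to a single bond.

What does each atom bear in the open chain? O2 is now the carbonyl oxygen of a ketone at its end of the chain, and C7 holds it along with the cyclopropyl group and C4. C4 and C5 each bear one hydrogen, and C5 keeps its methyl group. The stereocentre at C5 is gone. Across the double bond between C4 and C5, the methyl group and C7 are drawn trans.

Both barriers are electronic energies in the gas phase, counted from the reactant at its lowest located minimum, on geometries from B3LYP-D3(BJ)/def2-SVP. At M06-2X/def2-TZVP this step's barrier is 29.0 kcal/mol, at ωB97M-V/def2-TZVP 26.1 kcal/mol: a move by -2.9 kcal/mol. In its class, 206 steps computed alike, the same change comes to -2.7 kcal/mol in the median and to between -3.1 kcal/mol and -2.3 kcal/mol in eight of ten: this step lies inside that span. For a next step of this class computed alike: add the class's median to the barrier at M06-2X/def2-TZVP and allow for 0.4 kcal/mol: in eight of ten or more of these steps the sum lay that near the barrier at ωB97M-V/def2-TZVP. On this step itself 29.0 kcal/mol with the median added gives 26.3 kcal/mol, 0.2 kcal/mol from the 26.1 kcal/mol at ωB97M-V/def2-TZVP: within that allowance; taken as it is, the barrier at M06-2X/def2-TZVP misses that at ωB97M-V/def2-TZVP by 2.9 kcal/mol; this step is one of the 206 steps counted.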